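`CO[C:9]1=[C:2](COC(C)=O)[CH2:7][N:8]=[N:5][CH2:4]1>>CO[C:9]([C:2](COC(C)=O)=[CH2:7])=[CH2:4].[N:8]#[N:5]`

`CO[C:9]1=[C:2](Cl)[CH2:7][N:8]=[N:5][CH2:4]1>>CO[C:9]([C:2](Cl)=[CH2:7])=[CH2:4].[N:8]#[N:5]`

Each of the two reactions drawn here, read from left to right, is a retro-Diels-Alder loss of dinitrogen from a 3,6-dihydropyridazine to a diene.

The single change between the two structures is the group on C2: the acetoxymethyl member carries an acetoxymethyl group there, the chloro member a chlorine atom. Everything else in the two drawings is the same. Each reactant is a six-membered ring holding two adjacent nitrogen atoms joined by a double bond. Read round the ring, C2 is double-bonded to C9, which bears a methoxy group; C9 is joined to the methylene carbon C4, C4 to N5, N5 to N8, N8 to the methylene carbon C7, and C7 back to C2. In both members the bonds C7-N8 and C4-N5 break, and the ring opens at these two places. N5-N8 becomes the triple bond of dinitrogen, C7-C2 rises to a double bond, C9-C4 rises to a double bond, and C2-C9 drops to a single bond. The changed group stands on C2, an atom that keeps its three neighbours. C2 is bonded to C7, one of the two carbons that lose a bond to nitrogen; C4, the other, is reached from C2 through C9. The products are dinitrogen and an open-chain diene that carries the methoxy group on C9 and the changed group on C2.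

The zero of both barriers is the reactant at its lowest located minimum; all barriers here are electronic energies from one level, B3LYP-D3(BJ)/def2-SVP; one set of geometries, from the gas phase, serves both media; two barriers that lie 1.0 kcal/mol or less apart count as too close to call.

In the gas phase the barrier is 10.6 kcal/mol for the acetoxymethyl member and 11.3 kcal/mol for the chloro member; with 0.7 kcal/mol between the two, the barriers are too close to call.

The barriers in a conductor-like polarizable continuum model of acetonitrile are 12.9 kcal/mol for the acetoxymethyl member and 11.1 kcal/mol for the chloro member; the gap is 1.8 kcal/mol, and the lower barrier is the chloro member's.

Going from the gas phase to the conductor-like model of acetonitrile, the barrier of the acetoxymethyl member moves by +2.3 kcal/mol, that of the chloro member by -0.2 kcal/mol; the chloro member's barrier less the acetoxymethyl member's makes a gap of +0.7 kcal/mol before the change and of -1.8 kcal/mol after, a move of 2.5 kcal/mol.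

With 315 pairs of 253 reactions of this class counted, 1.9 kcal/mol is the median size of a barrier's move and 0.4 kcal/mol that of a gap's; eight of ten gaps move by 0.8 kcal/mol or less; where the gap is called in the gas phase, in 144 pairs, the order holds in the conductor-like model of acetonitrile in 124, turns in 1 and is too close to call in 19; this pair is one of those counted.

If a further pair of this class is in question, the gap in the conductor-like model of acetonitrile is usually found within 0.8 kcal/mol of the gap in the gas phase; the barriers themselves move at least twice as far: 1.9 kcal/mol in the median against 0.4 kcal/mol; these numbers are on the change of medium alone, not on how true the continuum model is.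

For this pair the gap's move is 2.5 kcal/mol: beyond the 0.8 kcal/mol that covers eight cases of ten; the order of the two is too close to call in the gas phase and called in the conductor-like model of acetonitrile, with the chloro member the lower.

How often such an estimate holds was counted on some computed cases of the class; for further cases it may hold less often.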